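`C[C:4]#[N+:8][S-:9].FC(F)(F)Oc1cccc([CH:1]=[O:3])c1`

Two bonds have to be made here, C4-O3 and S9-C1, and you can read them straight off `C[C:4]#[N+:8][S-:9].FC(F)(F)Oc1cccc([CH:1]=[O:3])c1>>C[C:4]1=[N:8][S:9][C@H:1](c2cccc(OC(F)(F)F)c2)[O:3]1`. Nothing is drawn as broken outright. O3-C1 drops to a single bond, and C4-N8, drawn triple on the left, is drawn double on the right. On the left, N8 carries a formal positive charge and S9 a formal negative one; on the right, both are neutral. The aromatic ring with its trifluoromethoxy group stays attached to C1 throughout. The product on the right holds a five-membered ring.

The step drawn here, read from left to right, is a 1,3-dipolar cycloaddition of a nitrile sulfide to a carbonyl group.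

Now to the questions for today. How high is the climb to the saddle point? And when you say "the barrier", which number do you mean? Before any number, you need the terms of the count: what follows is electronic energy at ωB97M-V/def2-TZVP on geometries from B3LYP-D3(BJ)/def2-SVP in the gas phase wherever nothing else is named, with each barrier counted from the complex of the two partners. On those terms, the step has a 12.3 kcal/mol barrier in electronic energy above the complex of the two partners at ωB97M-V/def2-TZVP//B3LYP-D3(BJ)/def2-SVP in the gas phase.

Let us go through the kinds of energy, one at a time. What does the vibrational ground state do? The calculation has a 12.7 kcal/mol barrier in electronic energy with zero-point energy above the complex of the two partners at ωB97M-V/def2-TZVP//B3LYP-D3(BJ)/def2-SVP in the gas phase. Enthalpy is next, and there you find an 11.6 kcal/mol barrier in enthalpy above the complex of the two partners at ωB97M-V/def2-TZVP//B3LYP-D3(BJ)/def2-SVP in the gas phase.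

Now for the quantity you will meet most often. The free energy of activation is the free energy of the saddle point minus that of the starting minimum, and it is the quantity that enters the rate constant of transition state theory. Here the step has a 14.6 kcal/mol barrier in free energy (harmonic, 1 atm) above the complex of the two partners at ωB97M-V/def2-TZVP//B3LYP-D3(BJ)/def2-SVP in the gas phase. What of the low modes? You get a 14.0 kcal/mol barrier in free energy (low modes after Grimme, 1 atm) above the complex of the two partners at ωB97M-V/def2-TZVP//B3LYP-D3(BJ)/def2-SVP in the gas phase. And the standard state? One entry is a 14.6 kcal/mol barrier in free energy (harmonic, 1 M) above the complex of the two partners at ωB97M-V/def2-TZVP//B3LYP-D3(BJ)/def2-SVP in the gas phase. Its partner is a 14.0 kcal/mol barrier in free energy (low modes after Grimme, 1 M) above the complex of the two partners at ωB97M-V/def2-TZVP//B3LYP-D3(BJ)/def2-SVP in the gas phase.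

Keep the geometries now, and change the method. What do you see? On the geometries optimised at B3LYP-D3(BJ)/def2-SVP, the saddle point's and those of the minima on both sides, the barrier in electronic energy above the complex of the two partners in the gas phase comes to 11.6 kcal/mol at B3LYP-D3(BJ)/def2-SVP, 11.9 kcal/mol at B3LYP-D3(BJ)/6-31G(d), 14.3 kcal/mol at ωB97X-D/def2-TZVP and 12.3 kcal/mol at ωB97M-V/def2-TZVP. Next, set each against the level of the geometries. Going from B3LYP-D3(BJ)/def2-SVP to B3LYP-D3(BJ)/6-31G(d)//B3LYP-D3(BJ)/def2-SVP, in electronic energy in the gas phase, moves the barrier, counted from the complex of the two partners, by 0.3 kcal/mol, which counts as about the same. Going from B3LYP-D3(BJ)/def2-SVP to ωB97X-D/def2-TZVP//B3LYP-D3(BJ)/def2-SVP, in electronic energy in the gas phase, raises the barrier, counted from the complex of the two partners, by 2.7 kcal/mol.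

Last come the continuum media, two of them, each with two models. Going from the gas phase to a conductor-like polarizable continuum model of toluene at B3LYP-D3(BJ)/def2-SVP, in electronic energy, moves the barrier, counted from the complex of the two partners, by 0.8 kcal/mol, which counts as about the same. With the other model, going from the gas phase to the SMD (solvation model based on density) continuum model of toluene at B3LYP-D3(BJ)/def2-SVP, in electronic energy, raises the barrier, counted from the complex of the two partners, by 1.2 kcal/mol. Now the second medium. Going from the gas phase to a conductor-like polarizable continuum model of acetonitrile at B3LYP-D3(BJ)/def2-SVP, in electronic energy, raises the barrier, counted from the complex of the two partners, by 1.6 kcal/mol. With its other model, going from the gas phase to the SMD (solvation model based on density) continuum model of acetonitrile at B3LYP-D3(BJ)/def2-SVP, in electronic energy, raises the barrier, counted from the complex of the two partners, by 1.7 kcal/mol.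

Where does the step lead, then? The path has a reaction energy in electronic energy between the minima at the two ends of the path at B3LYP-D3(BJ)/def2-SVP in the gas phase that comes to -18.1 kcal/mol. It also has a reaction energy in electronic energy between the minima at the two ends of the path at ωB97M-V/def2-TZVP//B3LYP-D3(BJ)/def2-SVP in the gas phase that comes to -28.3 kcal/mol.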